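The three-atom partner `Cl[C:9]#[N+:8][O-:7]` is a chain of carbon, nitrogen and oxygen: C9 carries a chlorine atom, N8 holds the formal positive charge, and O7 holds the formal negative charge. The alkene `C[C:5](C)=[CH:1]c1ccccc1` has two unlike ends. C5 carries two methyl groups and no hydrogen, whereas C1 carries one hydrogen and the phenyl ring. The ends of the chain can meet the ends of the double bond in two ways, and each way closes a ring of five atoms.

On the methyl-bearing carbon at carbon path, C9-C5 forms and O7-C1 forms, which leads to `C[C:5]1(C)[C:9](Cl)=[N:8][O:7][C@@H:1]1c1ccccc1`; there C5 is a ring carbon with four carbon neighbours, and the phenyl-bearing C1 is joined to oxygen. On the methyl-bearing carbon at oxygen path, C9-C1 forms and O7-C5 forms, which leads to `C[C:5]1(C)[O:7][N:8]=[C:9](Cl)[C@@H:1]1c1ccccc1`; there the two methyl groups stand next to the ring oxygen, and the phenyl-bearing C1 stands next to the chlorine-bearing C9. In both products the former triple bond between C9 and N8 is drawn as a double bond, and the alkene carbons are joined by a single bond.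

From the structures alone, two influences would be expected to pull against each other. The forecaster reasoned that the phenyl group on C1 would support positive character at an alkene end that is bonded to oxygen, an argument for placing oxygen at C1. The forecaster argued that the chlorine-bearing C9 should be the end of the chain that suffers when it has to approach a carbon already carrying two methyl groups. It reasoned that the small oxygen end should reach C5 without that penalty, and that the two methyl groups would support positive character there as well. The forecaster judged that the demand for space at C9 should outweigh the help from the phenyl group. The forecaster expected that the path with the methyl-bearing carbon at oxygen would have the smaller barrier, with a gap that the phenyl group would keep moderate.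

For the energies, what follows is electronic energy at ωB97M-V/def2-TZVP on geometries from B3LYP-D3(BJ)/def2-SVP in the gas phase wherever nothing else is named, with each barrier counted from the separated molecules. On the question of which orientation, the blind forecast that the methyl-bearing carbon at oxygen path would have the lower barrier holds: the barrier in electronic energy above the separated molecules at ωB97M-V/def2-TZVP//B3LYP-D3(BJ)/def2-SVP in the gas phase on the methyl-bearing carbon at carbon path, 11.4 kcal/mol, is higher than that on the methyl-bearing carbon at oxygen path, 8.1 kcal/mol. The barrier in electronic energy above the separated molecules at ωB97M-V/def2-TZVP//B3LYP-D3(BJ)/def2-SVP in the gas phase of the methyl-bearing carbon at oxygen path lies 3.3 kcal/mol below that of the methyl-bearing carbon at carbon path. The blind forecast of 3.0 kcal/mol for the gap by which the methyl-bearing carbon at oxygen path would lie below the other, both barriers taken in electronic energy above the separated molecules at ωB97M-V/def2-TZVP//B3LYP-D3(BJ)/def2-SVP in the gas phase, came out 0.3 kcal/mol too small, which counts as a hit. Among the two orientations, the methyl-bearing carbon at oxygen path is favoured over the methyl-bearing carbon at carbon path, of the paths computed.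

What the geometry's own level gives for the two barriers comes next: the barrier in electronic energy above the separated molecules at B3LYP-D3(BJ)/def2-SVP in the gas phase on the methyl-bearing carbon at oxygen path, 3.1 kcal/mol, is lower than that on the methyl-bearing carbon at carbon path, 5.2 kcal/mol. On the product side, the reaction energy in electronic energy between the separate, relaxed molecules of the two sides at ωB97M-V/def2-TZVP//B3LYP-D3(BJ)/def2-SVP in the gas phase on the methyl-bearing carbon at oxygen path, -63.7 kcal/mol, is lower than that on the methyl-bearing carbon at carbon path, -61.4 kcal/mol.

There remains the question of how far the new bonds have come at each saddle point; the bond orders are of Wiberg's kind, in the IAO basis, at B3LYP-D3(BJ)/def2-SVP. In the calculation, C9-C5 stands at 25% of its change in bond order at the transition state of the methyl-bearing carbon at carbon path, and O7-C1 stands at 18% of its change in bond order. For the other orientation, C9-C1 stands at 24% of its change in bond order at the transition state of the methyl-bearing carbon at oxygen path, and O7-C5 stands at 18% of its change in bond order. As to the place of the saddle points along the way, the transition state is early in both paths. Set side by side, the two paths are about the same in the mean share of their change in bond order that the two forming bonds have made and the synchronicity, all at the transition state.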